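How much does the barrier of this step differ between two kinds of calculation, and what allowance do I make on a next step of its kind?

Start with the groups at the reacting atoms in `[NH:9]=[CH2:4].C=[C:8](C(=O)O)[CH:7]=O>>C=[C:8](C(=O)O)[CH2:4][NH:9][CH:7]=O`: C8 carries a carboxylic acid group and a terminal methylene joined by a double bond, and next to it stands the formyl carbon C7, which bears one hydrogen and a doubly bonded oxygen.

In this step a carbon-carbon bond forms, a carbon-nitrogen bond forms, a carbon-carbon bond breaks and a carbon-nitrogen double bond becomes a single bond; the steps of its class, steps that start from two molecules, taken from a public data set and computed anew, all share this pattern of bonds between the same elements. Of a structure only the changing bonds, and which of them have an atom in common, decide on membership; 10 non-hydrogen atoms is the largest member's size.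

Now take the two partners in turn. One is methanimine, in which the methylene carbon C4 is doubly bonded to N9, and N9 bears one hydrogen. The other is an acrylic acid with the formyl group on the alkene carbon C8. Between these partners, C4-C8 forms and N9-C7 forms; C8-C7 breaks, and C4-N9 drops to a single bond. At the saddle point the reacting atoms form a ring of four atoms, running C4, C8, C7, N9. What is new in the product is a formamide: N9 now bears the formyl carbon C7, and C4, with its two hydrogens, links N9 to C8, where the formyl group stood in the reactant.

Counted from the separated molecules: electronic energies, gas phase, geometries from B3LYP-D3(BJ)/def2-SVP throughout. Between M06-2X/def2-TZVP and ωB97M-V/def2-TZVP this step's barrier moves by +1.3 kcal/mol: from 53.5 kcal/mol to 54.8 kcal/mol. Eight of ten of the 44 steps of its class computed alike show a move between -0.8 kcal/mol and +1.2 kcal/mol, with a median of +0.6 kcal/mol: this step lies over the upper end of that span. The class moves by +0.6 kcal/mol in the median, by less than its allowance; on a single step the median may help or not; for a next step computed alike expect the barrier at ωB97M-V/def2-TZVP within 1.4 kcal/mol of its barrier at M06-2X/def2-TZVP plus the class's median: the sum lay that near in eight of ten or more of the steps counted. With nothing added this step's barrier at M06-2X/def2-TZVP lies 1.3 kcal/mol from the one at ωB97M-V/def2-TZVP; the class's median brings it to 54.1 kcal/mol, which is 0.7 kcal/mol off: within the allowance; the allowance is the longer of the span's two sides from the median, so a step beyond the end nearer the median can still lie within the allowance. The 44 steps counted include this step.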